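The forecaster saw the structures, the bonds that change, the level of theory and the medium; the numbers of the calculation stayed hidden from it. The reaction as drawn is `CC(C)[C:9]1([S@:5](C)=[O:1])CCC[CH2:8]1>>CC(C)[C:9]1=[CH:8]CCC1.C[S:5][OH:1]`. As drawn, from left to right, this step is a sulfoxide syn elimination. S5 carries a methyl group and the oxygen O1, and it is bonded to C9. C9 belongs to a five-membered carbon ring and also bears an isopropyl group. Its neighbour in the ring is C8, which bears H8. Across the arrow, the H8-O1 bond forms, the H8-C8 and C9-S5 bonds break, C8-C9 rises to a double bond, and S5-O1 drops to a single bond. The sulfur fragment leaves as `CSO`, and the ring remains as the alkene `CC(C)C1=CCCC1`.

The forecaster reasoned that O1 would act as a strong internal base and that the C9-S5 bond would be weak. It thought that the substitution at C9 would bring the barrier down further. The forecaster argued that a trisubstituted alkene would stabilize the developing double bond. The forecaster assumed that the ring would hold H8 and S5 nearly syn-periplanar at a small conformational cost. The forecaster judged that the sulfur fragment would be a poor leaving group and that a bent hydrogen transfer would keep the barrier up. It concluded that these opposing influences would give one definite figure for the barrier. The forecaster pictured H8 between C8 and O1 at the saddle point, with H8-C8 the longer of the two distances. It reasoned that C9-S5 would be partly broken at that point. It concluded that the transition state would be central.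

The calculation comes next. The setting, unless another is named: electronic energy, ωB97M-V/def2-TZVP//B3LYP-D3(BJ)/def2-SVP, the gas phase, with a barrier measured from the reactant at its lowest located minimum. Bond orders are Wiberg bond orders in the IAO basis and charges are IAO charges, at B3LYP-D3(BJ)/def2-SVP. Three questions now stand open: how high the saddle point lies, how long the partial bonds are there, and how far each bond has come.

Energy comes first. Between the two sides of the equation stands a reaction energy of 16.0 kcal/mol in electronic energy between the separate, relaxed molecules of the two sides at ωB97M-V/def2-TZVP//B3LYP-D3(BJ)/def2-SVP in the gas phase. Reaching the saddle point costs a 33.5 kcal/mol barrier in electronic energy above the reactant at its lowest located minimum at ωB97M-V/def2-TZVP//B3LYP-D3(BJ)/def2-SVP in the gas phase. The blind forecast of 27.0 kcal/mol for the barrier in electronic energy above the reactant at its lowest located minimum at ωB97M-V/def2-TZVP//B3LYP-D3(BJ)/def2-SVP in the gas phase proved 6.5 kcal/mol too low.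

The saddle point carries a single imaginary frequency of 870i cm-1. Of the stretching of the three forming and breaking bonds in the imaginary mode, H8-O1 makes up 54%. Of the stretching of the three forming and breaking bonds in the imaginary mode, H8-C8 makes up 45%. The distances around the migrating hydrogen are the next matter. The carbon side of the transfer goes from an H8-C8 distance of 1.10 Å at the reactant end of the path to an H8-C8 distance of 1.30 Å at the transition state. The forecast of 1.35 Å for H8-C8 proved 0.05 Å too long, which counts as a hit. The oxygen side of the transfer shows an H8-O1 distance of 1.31 Å. The forecast of 1.30 Å for H8-O1 proved 0.01 Å too short, which counts as a hit. The path ends with an H8-O1 distance of 0.98 Å at the product end of the path. The bond to sulfur goes from a C9-S5 distance of 1.94 Å at the reactant end of the path to a C9-S5 distance of 2.56 Å at the transition state.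

Bond orders give a second view of the same atoms. The forming and breaking bonds carry a bond order of 0.38 for H8-O1, a bond order of 0.51 for H8-C8 and a bond order of 0.34 for C9-S5. The ring bond between the two carbons has a bond order of 1.31 for C8-C9. The bond order of H8-C8 at the transition state, 0.51, is larger than that of C9-S5, 0.34. The charges on sulfur and oxygen come next. Sulfur appears as S5 with a charge of 0.97 e at the reactant end of the path and then as S5 with a charge of 0.57 e at the transition state. Oxygen appears as O1 with a charge of -0.87 e at the reactant end of the path and then as O1 with a charge of -0.70 e at the transition state.

The remaining question concerns the course of the path and the progress of each bond. The path has a single stage. Along the path H8-C8 and H8-O1 change together. H8-O1 has made 45% of its change in bond order at the transition state, and H8-C8 has made 47% of its change in bond order. H8-C8 and H8-O1 are about equally far along at the transition state. C9-S5 has made 57% of its change in bond order at the transition state. The three forming and breaking bonds have made 50% of their change in bond order on average. The blind forecast that the transition state would be central holds: the saddle point is central.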